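`C1C[N+:4]([O-:5])=[CH:8]C1.c1coc(C[C:7]#[CH:6])n1`

Five atoms, C7, C8, N4, O5 and C6, make up the ring of the reacting atoms at the saddle point of this step: `C1C[N+:4]([O-:5])=[CH:8]C1.c1coc(C[C:7]#[CH:6])n1>>c1coc(C[C:7]2=[CH:6][O:5][N:4]3CCC[C@@H:8]32)n1`. The step drawn here, read from left to right, is a 1,3-dipolar cycloaddition of a nitrone to an alkyne.

Which bonds change? In `[O-:5][N+:4]1=[CH:8]CCC1`, a five-membered ring, N4 carries a formal positive charge, is double-bonded to C8 and holds O5, which carries a formal negative charge. In `[CH:6]#[C:7]Cc1ncco1`, C6 is the terminal carbon of the triple bond to C7, and C7 carries the methylene group that links it to a five-membered ring with one oxygen and one nitrogen. Two bonds form, C8-C7 and O5-C6. C8-N4 drops to a single bond, and C7-C6 drops to a double bond. In the product `[CH:6]1=[C:7](Cc2ncco2)[C@H:8]2CCC[N:4]2[O:5]1` a new five-membered ring has closed, and it shares N4 and C8 with the old one.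

At which level were the structures found? The saddle point and the minima on both sides were optimised at B3LYP-D3(BJ)/def2-SVP, in gas phase. Every other level here is a single point on those geometries. Two questions are open: what does each other level do to the barrier, and what do the barriers themselves read? Energies are given in electronic energy at B3LYP-D3(BJ)/def2-SVP in the gas phase, unless something else is named, and a barrier is counted from the separated molecules.

What does M06-2X/6-311+G(d,p) do to the barrier? Going from B3LYP-D3(BJ)/def2-SVP to M06-2X/6-311+G(d,p)//B3LYP-D3(BJ)/def2-SVP, in electronic energy in the gas phase, raises the barrier, counted from the separated molecules, by 5.2 kcal/mol.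

And what does ωB97X-D/6-311+G(d,p) do, on those same geometries? Going from B3LYP-D3(BJ)/def2-SVP to ωB97X-D/6-311+G(d,p)//B3LYP-D3(BJ)/def2-SVP, in electronic energy in the gas phase, raises the barrier, counted from the separated molecules, by 5.9 kcal/mol.

How high is the barrier at each of the three levels? Level after level on the same structures (the saddle point and the minima on both sides, from B3LYP-D3(BJ)/def2-SVP), the barrier in electronic energy above the separated molecules in the gas phase reads 6.2 kcal/mol at B3LYP-D3(BJ)/def2-SVP, 11.4 kcal/mol at M06-2X/6-311+G(d,p) and 12.1 kcal/mol at ωB97X-D/6-311+G(d,p).

What energy lies between the two sides of the drawn step? This question is taken through the three levels in the same order. For the step as drawn, the calculation finds a reaction energy of -51.6 kcal/mol in electronic energy between the separate, relaxed molecules of the two sides at B3LYP-D3(BJ)/def2-SVP in the gas phase. Next comes a reaction energy of -50.3 kcal/mol in electronic energy between the separate, relaxed molecules of the two sides at M06-2X/6-311+G(d,p)//B3LYP-D3(BJ)/def2-SVP in the gas phase. The third value is a reaction energy of -49.9 kcal/mol in electronic energy between the separate, relaxed molecules of the two sides at ωB97X-D/6-311+G(d,p)//B3LYP-D3(BJ)/def2-SVP in the gas phase.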